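`Nc1n[nH:6][cH:4][cH:8]1`

Question: how does H4 travel from C4 to C8 in `Nc1cc[nH]n1`, where on that journey does the transition state lie, and how high is the barrier?

The answer begins with the drawn structures. The reactant `Nc1n[nH:6][cH:4][cH:8]1` is a five-membered ring holding two neighbouring nitrogen atoms and three carbon atoms. C4 is bonded to N6, which carries a hydrogen of its own, and to C8. C4 and C8 each carry one hydrogen. The amino group sits on the third ring carbon, the one next to C8 on the side away from C4. In the product `NC1=N[NH+:6]=[C-:4][CH2:8]1`, C8 holds two hydrogens, C4 holds none and is drawn with a negative formal charge, and N6 is drawn with a positive one. Two bonds to hydrogen are involved: C4-H4 breaks and C8-H4 forms. H4, C4 and C8 make up a ring of three atoms at the transition state.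

What would one expect from these structures alone? The forecaster reasoned that the reactant is a well stabilised, delocalised ring and that the product, with a divalent carbon beside N6, should lie well above it. It reasoned that N6 could support that carbon only in part and that the amino group would be too remote to help. The forecaster judged the bridging arrangement of three atoms to be geometrically demanding, so a very high barrier was expected. The forecaster argued that such a costly step should have a transition state resembling the product, that is, a late one. It thought that C4-H4 would have to stretch substantially for the new contact to C8 to appear, so C4-H4 was expected to change before C8-H4. The forecaster pictured no intermediate, so the hydrogen would slide across in one continuous stage.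

Now the path itself, from the reactant end. Two conventions are needed for it: the level is B3LYP-D3(BJ)/def2-SVP in the gas phase and the energies are given in electronic energy, unless something else is named; a barrier is counted from the minimum at the reactant end of the path, and the bond orders are of Wiberg's kind, in the IAO basis. The thing to look at near the start is where H4 stands relative to its two carbon partners: 4% into the stretch of the path in which the bonds change, the electronic energy at B3LYP-D3(BJ)/def2-SVP in the gas phase stands at 42.0 kcal/mol above the minimum at the reactant end of the path; C8-H4 is 1.77 Å long (bond order 0.05), C4-H4 is 1.13 Å long (0.88). Next to inspect is the top of the profile, again through the two distances to H4 and their bond orders: 46% into that stretch the energy stands at 67.0 kcal/mol; C8-H4 is 1.32 Å long (bond order 0.44), C4-H4 is 1.31 Å long (0.46).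

Where does this summit lie among the bond changes? The calculation says that the transition state comes at 46% of the stretch of the path in which the bonds change. On that matter, the blind forecast that the transition state would be late does not hold: judged by how far the bond changes have come, the transition state is central.

Do the two bonds to H4 change one after the other? According to the calculation, C4-H4 is half changed at 44% of the stretch of the path in which the bonds change, and C8-H4 is half changed at 47% of that stretch. On the sequence, the blind forecast that C4-H4 would change before C8-H4 along the path stays open: the calculation does not settle it. On the form of the path, the forecast that the path would run in one stage holds: the path has a single stage.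

How high is the climb? The calculation gives a barrier of 67.0 kcal/mol in electronic energy above the minimum at the reactant end of the path at B3LYP-D3(BJ)/def2-SVP in the gas phase. The calculation also gives a barrier of 65.1 kcal/mol in electronic energy above the minimum at the reactant end of the path at ωB97M-V/def2-TZVP//B3LYP-D3(BJ)/def2-SVP in the gas phase. As for the height, the blind forecast of 72.0 kcal/mol for the barrier in electronic energy above the minimum at the reactant end of the path at B3LYP-D3(BJ)/def2-SVP in the gas phase came out 5.0 kcal/mol too high.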